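I start at the reactant end of the path, with the two partners as drawn and every bond in its place. The reaction is `N#Cc1ccc([N:7]=[N+:3]=[N-:8])cc1.c1cc([C:2]#[CH:6])co1>>N#Cc1ccc(-[n:7]2[n:3][n:8][c:2](-c3ccoc3)[cH:6]2)cc1`.

I read the left side. `N#Cc1ccc([N:7]=[N+:3]=[N-:8])cc1` has three nitrogens in a chain. N7 is bonded to the benzene ring, N3 in the middle carries the formal plus charge, and N8 at the tip carries the formal minus charge. A cyano group stands opposite N7 on that ring. That partner is clear. Next comes `c1cc([C:2]#[CH:6])co1`. C2 and C6 share the triple bond. C6 carries the hydrogen. C2 carries the furan ring.

Now the right side. `N#Cc1ccc(-[n:7]2[cH:6][c:2](-c3ccoc3)[n:8][n:3]2)cc1` holds a new five-membered ring. I go round it atom by atom: N7, N3, N8, C2, C6, and back to N7. So two bonds form, N7-C6 and N8-C2. N7 takes C6, the carbon with the hydrogen. N8 takes C2, the carbon with the furan ring. The benzene ring stays on N7 and the furan ring stays on C2. C6-C2 is drawn as a triple bond on the left and N3-N8 as a double bond, and both stay inside the new ring. Nothing breaks as drawn. The step drawn here, read from left to right, is a 1,3-dipolar cycloaddition of an azide to an alkyne.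

The two bonds to follow are N7-C6 and N8-C2. I fix my terms now. The level is B3LYP-D3(BJ)/def2-SVP in the gas phase, the energies are given in electronic energy and a barrier is counted from the complex of the two partners, unless something else is named. By bond order is meant the Wiberg bond order in the IAO basis, by charge the IAO charge.

The atoms to watch are N7, C6, N8 and C2. Once 3% of the stretch of the path in which the bonds change lies behind, the electronic energy at B3LYP-D3(BJ)/def2-SVP in the gas phase has come to 15.2 kcal/mol above the complex of the two partners; N7-C6 measures 2.46 Å (bond order 0.07), N8-C2 measures 2.56 Å (0.07).

I want the saddle point next. Where does the transition state lie? The transition state comes at 32% of the stretch of the path in which the bonds change. How far have the two forming bonds changed at that point? At the transition state the two forming bonds stand, on average, at 22% of their change in bond order; under 40% counts as early and over 60% as late, so it is early; the per cent of the stretch measures something else, the place on the way. How high does that transition state stand? The calculation gives a 20.7 kcal/mol barrier in electronic energy above the complex of the two partners at B3LYP-D3(BJ)/def2-SVP in the gas phase. Beside it stands a 25.4 kcal/mol barrier in electronic energy above the complex of the two partners at ωB97M-V/def2-TZVP//B3LYP-D3(BJ)/def2-SVP in the gas phase. Along the path the bonds change in one stage.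

I go back to the same four atoms, N7, C6, N8 and C2, on the product side of the transition state. Once 97% of the stretch of the path in which the bonds change lies behind, the electronic energy at B3LYP-D3(BJ)/def2-SVP in the gas phase has come to 39.1 kcal/mol below the complex of the two partners; N7-C6 measures 1.50 Å (bond order 1.12), N8-C2 measures 1.41 Å (1.21). At 97% of that stretch the path is not yet at its end: the energy there lies 24.5 kcal/mol above the minimum at the product end of the path. The step comes out with a -63.6 kcal/mol reaction energy in electronic energy between the minima at the two ends of the path at B3LYP-D3(BJ)/def2-SVP in the gas phase.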